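Question: which bonds change in the step `[cH:8]1[cH:1][n:10][n:2][cH:3][n:5]1.CC(=O)OC[CH:11]=[C:9](C)C>>CC(=O)OC[C@H:11]1[C@H:3]2[N:2]=[N:10][C@H:1]([CH:8]=[N:5]2)[C:9]1(C)C`, how high is its barrier, and where does its transition state lie?

Answer: the first partner, `[cH:8]1[cH:1][n:10][n:2][cH:3][n:5]1`, is a six-membered ring with three nitrogens. In this ring C3 stands between N2 and N5, while C1 stands between N10 and C8. The second partner, `CC(=O)OC[CH:11]=[C:9](C)C`, has a double bond between C9 and C11. C9 carries two methyl groups, and C11 carries a hydrogen and the side chain with the ester group.

As drawn, from left to right, this step is a Diels-Alder reaction of an azine with an alkene.

Two bonds form: C1-C9 and C3-C11 close, and C9-C11 drops to a single bond. In the drawn product N2 and N10 form a bridge with a double bond between them, and C8 and N5 are likewise joined by a double bond.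

From these structures one would expect electrons to flow from the alkene into the ring, since the three nitrogens should pull density out of it and the two methyl groups should enrich the double bond. The forecaster judged that C3 would be the most electron-deficient carbon of the ring and C11 the best donor of the alkene. C3-C11 should therefore change before C1-C9, which would have to build a quaternary carbon at C9. The forecaster expected a single stage with one transition state and no discrete intermediate. The forecaster reasoned that a step between two unactivated partners would be slow and fixed a value for the barrier on that ground. With the pairing only moderately polarised, the transition state should be central, with both forming bonds partly developed.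

Barriers are counted from the complex of the two partners; unless something else is named they are given in electronic energy, in the gas phase, at B3LYP-D3(BJ)/def2-SVP. Bond orders are Wiberg bond orders in the IAO basis.

Along the computed path the atoms to watch are C1, C9, C3 and C11: 4% into the stretch of the path in which the bonds change, the electronic energy at B3LYP-D3(BJ)/def2-SVP in the gas phase stands at 13.5 kcal/mol above the complex of the two partners; C1-C9 is 2.70 Å long (bond order 0.05), C3-C11 is 2.59 Å long (0.06).

Where does the transition state lie? The transition state comes at 53% of the stretch of the path in which the bonds change. The blind forecast that the transition state would be central holds: judged by how far the bond changes have come at the transition state, 43% on average (under 40% early, over 60% late), the transition state is central; the per cent of the stretch says where it lies on the way, which is another measure.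

How high is this saddle point? The calculation gives a barrier in electronic energy above the complex of the two partners at ωB97M-V/def2-TZVP//B3LYP-D3(BJ)/def2-SVP in the gas phase that comes to 27.1 kcal/mol. Beside it stands a barrier in electronic energy above the complex of the two partners at B3LYP-D3(BJ)/def2-SVP in the gas phase that comes to 26.6 kcal/mol. The blind forecast of 26.0 kcal/mol for the barrier in electronic energy above the complex of the two partners at B3LYP-D3(BJ)/def2-SVP in the gas phase was 0.6 kcal/mol too low, which counts as a hit.

For the shape of the path, the blind forecast that the path would run in one stage holds: the path has a single stage.

Do C3-C11 and C1-C9 change together or one after the other? C3-C11 is half changed at 56% of the stretch of the path in which the bonds change, and C1-C9 is half changed at 61% of that stretch. The blind forecast that C3-C11 would change before C1-C9 along the path stays open: the calculation does not settle it.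

Back at C1, C9, C3 and C11, 98% into the stretch of the path in which the bonds change, the electronic energy at B3LYP-D3(BJ)/def2-SVP in the gas phase stands at 2.4 kcal/mol above the complex of the two partners; C1-C9 is 1.73 Å long (bond order 0.84), C3-C11 is 1.63 Å long (0.90).

The point at 98% of that stretch is not the path's end: its energy stands 5.1 kcal/mol above the minimum at the product end of the path. The calculation finds a -2.7 kcal/mol reaction energy in electronic energy between the minima at the two ends of the path at B3LYP-D3(BJ)/def2-SVP in the gas phase. For steps of this kind the more reliable ωB97M-V/def2-TZVP puts the reaction energy about 6 kcal/mol lower than B3LYP-D3(BJ)/def2-SVP does, which would make it about -9 kcal/mol for this step.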